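How close can someone get to the barrier and the transition state of this step by looking only at the structures?

Let us start with what the forecaster could see and what it could not. It had the structures, the bonds that change, the level, the medium and the question; it had no number from the calculation. Here is the reaction it was shown: `[O:8]=[CH2:2].C=C(C)[CH:6]([OH:4])[C:7](=C)C>>C=[C:7](C)[CH2:2][OH:8].C=C(C)[CH:6]=[O:4]`. Partner A is `C=C(C)[CH:6]([OH:4])[C:7](=C)C`, which bears O4, C6, C7 and H4, and partner B is `[CH2:2]=[O:8]`, which bears C2 and O8.

Read the drawing with me. In partner A, C6 carries O4, O4 carries H4, and C6 is also joined to C7 of an isopropenyl group. In partner B, C2 is double-bonded to O8. Across the arrow, C2-C7 forms and O8-H4 forms, while C7-C6 breaks and H4-O4 breaks. C6-O4 rises to a double bond and C2-O8 drops to a single bond. At the transition state the reacting atoms C2, C7, C6, O4, H4 and O8 form a ring of six atoms.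

The forecaster pictured the step as the carbon counterpart of a hydride transfer to a carbonyl. It reasoned that moving a carbon group this way should be much harder than moving a hydride, because a carbon center with directional bonds could not bridge two atoms as comfortably as a hydrogen. It expected C7 to help somewhat, since its pi system could accept density while C7 was partly bonded to both C6 and C2. The forecaster reasoned that the bonds broken and formed were of the same types on each side, so the transition state should be central. It expected the forming C2-C7 bond to be long but clearly engaged. It also expected H4-O4 to be stretched well past its normal length, with H4 still nearer to O4 than to O8.

Let us turn to the calculation: unless something else is named, an energy here is an electronic energy at M06-2X/def2-TZVP on geometries from B3LYP-D3(BJ)/def2-SVP in the gas phase, and a barrier is counted from the separated molecules. For the height of the step, the calculation gives a barrier of 39.4 kcal/mol in electronic energy above the separated molecules at B3LYP-D3(BJ)/def2-SVP in the gas phase. Beside it stands a barrier of 47.6 kcal/mol in electronic energy above the separated molecules at M06-2X/def2-TZVP//B3LYP-D3(BJ)/def2-SVP in the gas phase. The blind forecast of 38.0 kcal/mol for the barrier in electronic energy above the separated molecules at M06-2X/def2-TZVP//B3LYP-D3(BJ)/def2-SVP in the gas phase came out 9.6 kcal/mol too low.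

The overall balance of the step comes with a reaction energy of -8.8 kcal/mol in electronic energy between the separate, relaxed molecules of the two sides at M06-2X/def2-TZVP//B3LYP-D3(BJ)/def2-SVP in the gas phase. The electronic distortion energy of partner A at B3LYP-D3(BJ)/def2-SVP in the gas phase, 61.2 kcal/mol, is larger than that of partner B, 18.5 kcal/mol. Against that stands an electronic interaction energy of -40.2 kcal/mol between the two distorted partners at the transition state at B3LYP-D3(BJ)/def2-SVP in the gas phase. On the orbital side, the gap from the HOMO of partner B to the LUMO of partner A at B3LYP-D3(BJ)/def2-SVP, 7.4 eV, is larger than the gap from the HOMO of partner A to the LUMO of partner B at B3LYP-D3(BJ)/def2-SVP, 5.6 eV.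

Now look at the ring itself. The optimised structure has C2-C7 at 1.84 Å at the transition state, against C2-C7 at 1.52 Å at the product end of the path. The blind forecast of 2.15 Å for C2-C7 at the transition state came out 0.31 Å too long.

Go round to the hydrogen, where the structure has H4-O4 at 1.11 Å, against H4-O4 at 0.97 Å at the reactant end of the path. The blind forecast of 1.20 Å for H4-O4 at the transition state came out 0.09 Å too long, which counts as a hit.

The oxygen receiving H4 shows O8-H4 at 1.29 Å, against O8-H4 at 0.97 Å at the product end of the path. The carbon bond being given up shows C7-C6 at 1.96 Å at the transition state, against C7-C6 at 1.54 Å at the reactant end of the path.

From here on, the charges are IAO charges and the bond orders are of Wiberg's kind, in the IAO basis, at B3LYP-D3(BJ)/def2-SVP. Charge moves between the partners: partner A has given up 0.25 e of charge at the transition state, and partner B has taken up 0.25 e of charge at the transition state. At the receiving oxygen the structure has -0.51 e on O8 at the transition state, against -0.35 e on O8 at the reactant end of the path.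

Take the two new bonds next: C2-C7 has made 60% of its change in bond order at the transition state, and O8-H4 has made 38% of its change in bond order. In bond orders, the bond order of C2-C7 at the transition state, 0.59, is larger than that of O8-H4, 0.34. For the two bonds being broken, C7-C6 has made 46% of its change in bond order at the transition state, and H4-O4 has made 38% of its change in bond order. Their bond orders line up like this: the bond order of C7-C6 at the transition state, 0.53, and that of H4-O4, 0.53, are about the same. Across all four, on average the four forming and breaking bonds stand at 45% of their change in bond order at the transition state, and the step has a synchronicity of 0.89 at the transition state. The blind forecast that the transition state would be central holds: this is a central transition state.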